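What did the forecaster have in front of it? Structures alone: `C[c:3]1[n:7][n:9][n:1](-c2c(F)c(F)c(F)c(F)c2F)[n:4]1>>C[C:3]#[N+:4][N-:1]c1c(F)c(F)c(F)c(F)c1F.[N:7]#[N:9]`. As drawn, from left to right, this step is a loss of dinitrogen from a 2,5-disubstituted tetrazole to a nitrile imine. The forecaster thought that the five-membered ring should open at two ring bonds at once.

Read around the ring, the atoms run C3, N7, N9, N1 and N4. The methyl group stands on C3 and the pentafluorophenyl group on N1. C3-N7 and N1-N9 break, and the N7 and N9 atoms leave as `N#N`. Left behind is `C[C:3]#[N+:4][N-:1]c1c(F)c(F)c(F)c(F)c1F`, a chain of C3, N4 and N1 with separated formal charges.

Before any number, what has to be known? How much the ring must give up, how far each bond must stretch, and where on the path the top lies. The forecaster reasoned that the ring should give up its delocalisation on the way to a dipole. The forecaster expected the pentafluorophenyl group to drain charge from N1 and to stabilise the developing dipole, lowering the barrier somewhat. The forecaster concluded that these two effects should fix its figure for the barrier. The forecaster judged that products lying above the reactant should mean a late transition state. Both breaking bonds should then be stretched. The forecaster assumed that C3-N7 would be the weaker bond and would end up the longer of the two.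

Is there a saddle point for this step at all? The calculation locates one with a single imaginary frequency of 439i cm-1. Does the path pause anywhere on the way? Along the path the bonds change in one stage.

How long are the two breaking bonds at the top? The path opens with C3-N7 at 1.37 Å at the reactant end of the path and reaches C3-N7 at 1.76 Å at the transition state. The forecast of 2.05 Å for C3-N7 came out 0.29 Å too long. On the other bond, the path opens with N1-N9 at 1.34 Å at the reactant end of the path and reaches N1-N9 at 2.18 Å at the transition state. The forecast of 1.95 Å for N1-N9 came out 0.23 Å too short.

A length leaves open what remains of a bond, and that has to be known next. Here by bond order is meant the Wiberg bond order in the IAO basis, by charge the IAO charge, at B3LYP-D3(BJ)/def2-SVP. The computed structure carries a C3-N7 bond order of 0.55 at the transition state and an N1-N9 bond order of 0.30. The bond order of C3-N7 at the transition state, 0.55, is larger than that of N1-N9, 0.30. What of the two bonds that stay in the products? The same structure has a C3-N4 bond order of 1.92 at the transition state and an N9-N7 bond order of 2.52.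

How far has each breaking bond come? C3-N7 has covered 59% of the way to its product bond order, and N1-N9 has covered 76% of the way to its product bond order. On average the two breaking bonds stand at 67% of their change in bond order. The two bonds show a synchronicity of 0.87 at the transition state. And the sequence along the path? Along the path N1-N9 changes before C3-N7. Which motion carries the imaginary mode? Of the stretching of the two breaking bonds in the imaginary mode, C3-N7 makes up 87%. Where on the path, then, does the top stand? The blind forecast that the transition state would be late holds: the transition state is late.

Now the energies, and first their convention: energies are given in enthalpy at ωB97M-V/def2-TZVP//B3LYP-D3(BJ)/def2-SVP in the gas phase, unless something else is named, and a barrier is counted from the reactant at its lowest located minimum. What separates the two sides? Between them lies a 12.0 kcal/mol reaction energy in enthalpy between the separate, relaxed molecules of the two sides at ωB97M-V/def2-TZVP//B3LYP-D3(BJ)/def2-SVP in the gas phase. Does a continuum around the molecule alter the climb? Going from the gas phase to the SMD (solvation model based on density) continuum model of acetonitrile at B3LYP-D3(BJ)/def2-SVP, in electronic energy, raises the barrier, counted from the reactant at its lowest located minimum, by 2.2 kcal/mol. For the second solvent, going from the gas phase to the SMD (solvation model based on density) continuum model of toluene at B3LYP-D3(BJ)/def2-SVP, in electronic energy, raises the barrier, counted from the reactant at its lowest located minimum, by 1.2 kcal/mol. How high is the saddle point itself, and how much hangs on the method? On the geometries optimised at B3LYP-D3(BJ)/def2-SVP, the saddle point's and those of the minima on both sides, the barrier in enthalpy above the reactant at its lowest located minimum in the gas phase comes to 29.7 kcal/mol at B3LYP-D3(BJ)/def2-SVP, 29.3 kcal/mol at B3LYP/6-31G(d), 35.4 kcal/mol at M06-2X/def2-TZVP, 37.9 kcal/mol at PBE0-D3(BJ)/def2-SVP and 37.7 kcal/mol at ωB97M-V/def2-TZVP. The blind forecast of 37.0 kcal/mol for the barrier in enthalpy above the reactant at its lowest located minimum at ωB97M-V/def2-TZVP//B3LYP-D3(BJ)/def2-SVP in the gas phase came out 0.7 kcal/mol too low, which counts as a hit.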